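`CS[C:8]([CH2:3][O:5][CH:4]=[CH2:9])=[CH2:2]`

Six atoms carry every change of this step: C2, C8, C3, O5, C4 and C9. In the reactant `CS[C:8]([CH2:3][O:5][CH:4]=[CH2:9])=[CH2:2]` they stand in an open chain. C2 is a terminal methylene carbon doubly bonded to C8. C8 also bears the methylthio group and the methylene carbon C3. C3 is joined through O5 to the vinyl unit made of C4 and C9. The two chain ends, C2 and C9, are both terminal alkene carbons, and between them the new bond C9-C2 forms. At the opposite side of the chain the bond O5-C3 breaks. The four bonds in between exchange their character. C4-O5 rises to a double bond, and C3-C8 rises to a double bond. C9-C4 drops to a single bond, and C8-C2 drops to a single bond. The outcome is the aldehyde `CS[C:8](=[CH2:3])[CH2:2][CH2:9][CH:4]=[O:5]`, in which the methylthio group still stands on C8, now beside an alkene that ends at C3. At the saddle point the reacting atoms form a ring of six atoms with a chair shape.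

The geometries of the saddle point and of the minima on both sides were optimised at B3LYP-D3(BJ)/def2-SVP in the gas phase; each of the other levels enters as a single point on those geometries. How high is the barrier of this rearrangement, and by how much does the number differ when the same stationary points are evaluated at another level? As a convention for all energies, barriers are counted from the reactant at its lowest located minimum; unless something else is named they are given in electronic energy, in the gas phase, at B3LYP-D3(BJ)/def2-SVP.

The shifts come in the order of the levels' names, beginning with the second basis set for the geometry's own method. Set against B3LYP-D3(BJ)/def2-SVP, B3LYP-D3(BJ)/6-31G(d)//B3LYP-D3(BJ)/def2-SVP lowers the barrier, counted from the reactant at its lowest located minimum, by 1.6 kcal/mol, both in electronic energy in the gas phase. Next comes the other method with the geometry's basis set. Set against B3LYP-D3(BJ)/def2-SVP, ωB97X-D/def2-SVP//B3LYP-D3(BJ)/def2-SVP raises the barrier, counted from the reactant at its lowest located minimum, by 6.6 kcal/mol, both in electronic energy in the gas phase. The last level keeps that method and takes the triple-zeta basis set. Set against B3LYP-D3(BJ)/def2-SVP, ωB97X-D/def2-TZVP//B3LYP-D3(BJ)/def2-SVP raises the barrier, counted from the reactant at its lowest located minimum, by 6.0 kcal/mol, both in electronic energy in the gas phase.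

What, then, are the barriers themselves? For this chair saddle point, on the geometries optimised at B3LYP-D3(BJ)/def2-SVP, the saddle point's and those of the minima on both sides, the barrier in electronic energy above the reactant at its lowest located minimum in the gas phase comes to 26.4 kcal/mol at B3LYP-D3(BJ)/def2-SVP, 24.8 kcal/mol at B3LYP-D3(BJ)/6-31G(d), 33.0 kcal/mol at ωB97X-D/def2-SVP and 32.4 kcal/mol at ωB97X-D/def2-TZVP.

What does the step release between reactant and aldehyde? At the geometry's own level the calculation finds a reaction energy of -19.9 kcal/mol in electronic energy between the separate, relaxed molecules of the two sides at B3LYP-D3(BJ)/def2-SVP in the gas phase. With the second basis set the result is a reaction energy of -20.4 kcal/mol in electronic energy between the separate, relaxed molecules of the two sides at B3LYP-D3(BJ)/6-31G(d)//B3LYP-D3(BJ)/def2-SVP in the gas phase. The third level yields a reaction energy of -20.8 kcal/mol in electronic energy between the separate, relaxed molecules of the two sides at ωB97X-D/def2-SVP//B3LYP-D3(BJ)/def2-SVP in the gas phase. The fourth level has a reaction energy of -19.5 kcal/mol in electronic energy between the separate, relaxed molecules of the two sides at ωB97X-D/def2-TZVP//B3LYP-D3(BJ)/def2-SVP in the gas phase.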